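Pair notes, one group changed. As drawn, the starting material is a six-membered ring with one ring oxygen, a ring carbonyl and one ring double bond. `CO[C:3]1=[C:8](Cl)[CH2:9][O:6][C:2](=O)[CH2:5]1` carries a methoxy group and `COC(=O)C[C:3]1=[C:8](Cl)[CH2:9][O:6][C:2](=O)[CH2:5]1` a (methoxycarbonyl)methyl group, both on C3. Everything else is shared: chlorine on C8, methylene carbons at C5 and C9, O6 and C2 joined in the ring. The step for the methoxy member is `CO[C:3]1=[C:8](Cl)[CH2:9][O:6][C:2](=O)[CH2:5]1>>CO[C:3]([C:8](Cl)=[CH2:9])=[CH2:5].O=[C:2]=[O:6]`, and the same bonds change in the other member. C5-C2 and C9-O6 break, carbon dioxide leaves and a chlorodiene remains. C5-C3 rises to a double bond, C8-C9 rises to a double bond, C3-C8 drops to a single bond, and O6-C2 gains double-bond character. The varied group sits on an atom that keeps all its neighbours, directly beside C5, where C5-C2 breaks.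

From these structures the forecaster reasoned that loosening the allylic carbon-oxygen bond would put partial positive character into the allylic system on C9, C8 and C3. The methoxy oxygen on C3 should feed its lone pair into that positive charge. The forecaster judged the (methoxycarbonyl)methyl group to be essentially an alkyl group that would give no such help at C3. The methoxy reactant should also be somewhat stabilised itself, and that would eat into the advantage. The forecaster concluded that the methoxy member would have the lower barrier and guessed a figure for the gap.

Barriers are counted from the reactant at its lowest located minimum; unless something else is named they are given in electronic energy, in the gas phase, at ωB97M-V/def2-TZVP//B3LYP-D3(BJ)/def2-SVP. The blind forecast that the methoxy member would have the lower barrier holds: the barrier in electronic energy above the reactant at its lowest located minimum at ωB97M-V/def2-TZVP//B3LYP-D3(BJ)/def2-SVP in the gas phase for the methoxy member, 35.8 kcal/mol, is lower than that for the (methoxycarbonyl)methyl member, 47.2 kcal/mol. The size of the gap: the blind forecast of 3.0 kcal/mol for the gap by which the methoxy member would lie below the other, both barriers taken in electronic energy above the reactant at its lowest located minimum at ωB97M-V/def2-TZVP//B3LYP-D3(BJ)/def2-SVP in the gas phase, came out 8.4 kcal/mol too small. The barrier in electronic energy above the reactant at its lowest located minimum at ωB97M-V/def2-TZVP//B3LYP-D3(BJ)/def2-SVP in the gas phase of the (methoxycarbonyl)methyl member lies 11.4 kcal/mol above that of the methoxy member. A second look at the two barriers: the barrier in electronic energy above the reactant at its lowest located minimum at B3LYP-D3(BJ)/def2-SVP in the gas phase for the methoxy member, 32.5 kcal/mol, is lower than that for the (methoxycarbonyl)methyl member, 41.1 kcal/mol.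

Now the two saddle points, bond by bond. Bond orders are Wiberg bond orders in the IAO basis and charges are IAO charges, at B3LYP-D3(BJ)/def2-SVP. Start with the bond on C5, the atom beside C3: C5-C2 at the transition state of the (methoxycarbonyl)methyl member, 1.77 Å, is longer than that bond at the transition state of the methoxy member, 1.68 Å. For the other breaking bond, the two members are about the same in the C9-O6 distance and the charge on C9, all at the transition state. Within each member, C9-O6 is further along than C5-C2 at the transition state of the methoxy member, and C9-O6 is further along than C5-C2 at the transition state of the (methoxycarbonyl)methyl member. The transition state is central in both members. The step ends with carbon dioxide and the diene apart, and there the reaction energy in electronic energy between the separate, relaxed molecules of the two sides at ωB97M-V/def2-TZVP//B3LYP-D3(BJ)/def2-SVP in the gas phase for the methoxy member, -3.0 kcal/mol, is lower than that for the (methoxycarbonyl)methyl member, 3.2 kcal/mol.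

Then the charges, with the two members side by side. At the oxygen end of the departing fragment, the charge on O6 at the transition state of the (methoxycarbonyl)methyl member, -0.43 e, is more positive than that at the transition state of the methoxy member, -0.46 e. The carbon of that fragment carries a charge of 0.52 e on C2 at the transition state of the methoxy member, against a charge of 0.54 e on C2 at the transition state of the (methoxycarbonyl)methyl member. Back on the atom beside C3, the charge on C5 at the transition state of the (methoxycarbonyl)methyl member, -0.31 e, is more positive than that at the transition state of the methoxy member, -0.35 e.

Does the barrier go along with the charge on C5 here?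

In this pair the lower barrier in electronic energy above the reactant at its lowest located minimum at ωB97M-V/def2-TZVP//B3LYP-D3(BJ)/def2-SVP in the gas phase goes with the more negative charge on C5 at the transition state.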